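Notes to self on the formal shift of an imidoyl carbon from nitrogen to carbon. Start from the drawing: `[H]/N=[CH:7]/[NH:3][C:6](N)=[C:1](C)C`. C7 is the carbon of a formimidoyl group: it carries one hydrogen, a double bond to an imine nitrogen, and a single bond to N3. N3 bears one hydrogen and is attached to C6. C6 carries an amino group and is double-bonded to C1, and C1 carries two methyl groups. The chain that matters is C7, N3, C6, C1.

The product is `[H]/N=[CH:7]/[C:1](C)(C)/[C:6](N)=[N:3]/[H]`. Here C7 sits on C1, which is now a quaternary carbon with its two methyl groups, C7 and C6 around it. N3 keeps its hydrogen and has become the imine nitrogen of an amidine at C6.

Bookkeeping of the bonds: C1-C7 forms. N3-C7 breaks. N3-C6 rises to a double bond, and C6-C1 drops to a single bond. The reacting atoms C7, N3, C6 and C1 form a ring of four atoms at the transition state.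

Questions to carry along the path. How high is the barrier? Where does the transition state lie in the stretch in which the bonds change? Do the making of one bond at C7 and the breaking of the other go together, or one after the other?

Conventions, so I do not mix things up afterwards: barriers are counted from the minimum at the reactant end of the path; unless something else is named they are given in electronic energy, in the gas phase, at B3LYP-D3(BJ)/def2-SVP; bond orders are Wiberg bond orders in the IAO basis.

Now walk from the reactant end. The thing to watch is C7 and its two partners, the old one at N3 and the new one at C1. In the calculation, at 26% of the stretch of the path in which the bonds change the electronic energy at B3LYP-D3(BJ)/def2-SVP in the gas phase is 34.8 kcal/mol above the minimum at the reactant end of the path, with C1-C7 at 2.45 Å (bond order 0.10), N3-C7 at 1.42 Å (1.02).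

Next, where is the top? The path answers that the transition state comes at 65% of the stretch of the path in which the bonds change. The climb comes out as a 52.7 kcal/mol barrier in electronic energy above the minimum at the reactant end of the path at B3LYP-D3(BJ)/def2-SVP in the gas phase. Single points on the same geometries give a 51.2 kcal/mol barrier in electronic energy above the minimum at the reactant end of the path at ωB97M-V/def2-TZVP//B3LYP-D3(BJ)/def2-SVP in the gas phase.

Beyond the top, look again at the same two distances around C7 and at their bond orders. The computed path shows that at 75% of the stretch of the path in which the bonds change the electronic energy at B3LYP-D3(BJ)/def2-SVP in the gas phase is 49.7 kcal/mol above the minimum at the reactant end of the path, with C1-C7 at 1.72 Å (bond order 0.78), N3-C7 at 1.68 Å (0.58).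

That leaves the question of sequence for the two bonds at C7. On this, along the path N3-C7 lags behind C1-C7.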